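`CC(=O)[C:7](C)=[N+:9]=[N-:1].FC(F)(F)[C:6]#[N:3]`

I start with what stays the same. Both reactions use `CC(=O)[C:7](C)=[N+:9]=[N-:1]`. C7 keeps its methyl group and its acetyl group in both, and the three atoms C7, N9 and N1 stay linked in a chain. Both reactions bring that chain onto a cyano group, whose atoms are C6 and N3. C7-C6 forms, N1-N3 forms, and a ring of five atoms closes. In the drawn product C7-N9 drops to a single bond, and C6-N3 is a double bond inside the ring.

One reaction carries a trifluoromethyl group on C6: `CC(=O)[C:7](C)=[N+:9]=[N-:1].FC(F)(F)[C:6]#[N:3]>>CC(=O)[C@@:7]1(C)[N:9]=[N:1][N:3]=[C:6]1C(F)(F)F`. The other carries a methoxymethyl group there: `CC(=O)[C:7](C)=[N+:9]=[N-:1].COC[C:6]#[N:3]>>COC[C:6]1=[N:3][N:1]=[N:9][C@@:7]1(C)C(C)=O`. That group is the one change. It sits directly on C6, an atom that takes on a new bond.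

I have three questions. How high is the barrier with each group? How far has each new bond come at the transition state? What charge sits on C6 and on N3?

I begin with the energies, and energies are given in electronic energy at ωB97M-V/def2-TZVP//B3LYP-D3(BJ)/def2-SVP in the gas phase and a barrier is counted from the separated molecules, unless something else is named. For this pair, going from the trifluoromethyl member to the methoxymethyl member raises the barrier in electronic energy above the separated molecules at ωB97M-V/def2-TZVP//B3LYP-D3(BJ)/def2-SVP in the gas phase by 6.0 kcal/mol, from 16.0 kcal/mol to 22.0 kcal/mol. The optimised structures also carry a barrier of their own for each member. There, the barrier in electronic energy above the separated molecules at B3LYP-D3(BJ)/def2-SVP in the gas phase for the trifluoromethyl member, 12.5 kcal/mol, is lower than that for the methoxymethyl member, 18.4 kcal/mol.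

Now I look inside the transition states. The bond orders are of Wiberg's kind, in the IAO basis and the charges are IAO charges, at B3LYP-D3(BJ)/def2-SVP. I locate them on the path: the transition state is early in both members. I take C7-C6 now, the bond at the changed atom, and N1-N3 then. Which of the two has come further in the trifluoromethyl member? The calculation settles that: at the transition state of the trifluoromethyl member, N1-N3 is less advanced than C7-C6. I set the members side by side, and the two members are about the same in the share of its change in bond order that C7-C6 has made, the share of its change in bond order that N1-N3 has made, the charge on C7 and the charge on N1, all at the transition state.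

Where does each step end? I go to the ring, where the reaction energy in electronic energy between the separate, relaxed molecules of the two sides at ωB97M-V/def2-TZVP//B3LYP-D3(BJ)/def2-SVP in the gas phase for the methoxymethyl member, -9.2 kcal/mol, is higher than that for the trifluoromethyl member, -14.5 kcal/mol.

I return to the transition states and to the cyano group, the two atoms that I have left open. I start at the carbon, where the charge on C6 at the transition state of the methoxymethyl member, 0.06 e, is more positive than that at the transition state of the trifluoromethyl member, 0.01 e. I move on to its nitrogen, where the charge on N3 at the transition state of the trifluoromethyl member, -0.26 e, is more positive than that at the transition state of the methoxymethyl member, -0.30 e.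

Does the charge on N3 go along with the barrier here?

In this pair the lower barrier in electronic energy above the separated molecules at ωB97M-V/def2-TZVP//B3LYP-D3(BJ)/def2-SVP in the gas phase goes with the less negative charge on N3 at the transition state.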